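How high is the barrier of this step in two kinds of calculation, and what do I allow for on a next step of its kind?

Look at what sits on the reacting atoms in `[BH3-:7][NH3+:9].c1coc([N:6]=[CH2:4])c1>>[BH2:7][NH2:9].c1coc([NH:6][CH3:4])c1`. The step drawn here, read from left to right, is a transfer of two hydrogens from an amine borane to an imine. The amine borane `[BH3-:7][NH3+:9]` has B7 bonded to N9, with three hydrogens on each atom, H7 among those on B7 and H9 among those on N9; B7 carries a formal negative charge and N9 a formal positive one. In the imine `[CH2:4]=[N:6]c1ccco1`, the methylene end C4 is double-bonded to N6, and N6 is attached to the ring carbon next to the oxygen of a five-membered ring. Two bonds break, B7-H7 and H9-N9. Two bonds form, H7-C4 and H9-N6, and C4-N6 drops to a single bond. The products carry no formal charges; N6 now bears the former H9, and C4 has become a methyl group.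

Counted from the separated molecules: electronic energies, gas phase, geometries from B3LYP-D3(BJ)/def2-SVP throughout. This step's barrier is 2.0 kcal/mol at B3LYP-D3(BJ)/def2-SVP and 8.8 kcal/mol at ωB97M-V/def2-TZVP: it moves by +6.8 kcal/mol. For that change the class's median is +7.3 kcal/mol over 73 steps computed alike; eight of ten lie between +6.9 kcal/mol and +8.7 kcal/mol; this step lies under the lower end of that span. For a next step computed alike expect the barrier at ωB97M-V/def2-TZVP within 1.4 kcal/mol of its barrier at B3LYP-D3(BJ)/def2-SVP plus the class's median: eight of ten or more of the counted steps lay inside. This step's own barriers, 2.0 kcal/mol at B3LYP-D3(BJ)/def2-SVP and 8.8 kcal/mol at ωB97M-V/def2-TZVP, differ by 6.8 kcal/mol; with the median added the sum reads 9.3 kcal/mol and misses by 0.5 kcal/mol: within the allowance; the allowance is the longer of the span's two sides from the median, so a step beyond the end nearer the median can still lie within the allowance. This step does not belong to the 73 steps counted.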